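`CC[C:3]#[N+:6][O-:5].CS[CH:7]=[CH2:4]>>CC[C:3]1=[N:6][O:5][CH2:4][C@@H:7]1SC`

`N#C[C:3]#[N+:6][O-:5].CS[CH:7]=[CH2:4]>>CS[C@@H:7]1[C:3](C#N)=[N:6][O:5][CH2:4]1`

One class holds both reactions shown: taken from left to right as drawn, either one is a 1,3-dipolar cycloaddition of a nitrile oxide to an alkene.

Both the ethyl member and the cyano member take the same vinyl sulfide, `CS[CH:7]=[CH2:4]`, with sulfur on C7 and a methylene end at C4. Beside it on the left-hand side stands a nitrile oxide: `CC[C:3]#[N+:6][O-:5]` in the ethyl member and `N#C[C:3]#[N+:6][O-:5]` in the cyano member, with C3 triply bonded to a positive N6 and a negative O5 on N6. The right-hand side of each is one molecule, `CC[C:3]1=[N:6][O:5][CH2:4][C@@H:7]1SC` for the ethyl member and `CS[C@@H:7]1[C:3](C#N)=[N:6][O:5][CH2:4]1` for the cyano member, built on a ring of five atoms: C3, N6, O5, C4 and C7. Two new bonds close that ring, C3-C7 and O5-C4. C7-C4 drops to a single bond, and C3-N6, triple on the left, is a double bond on the right. The one group changed is the one on C3: ethyl in the ethyl member, cyano in the cyano member. On both sides of the reaction it sits directly on an atom whose bonds change.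

Neither kind of energy has structures of its own: structures and harmonic frequencies are those of B3LYP-D3(BJ)/def2-SVP; one definition serves both members: right-hand side less left-hand side, taken between the separate, relaxed molecules of the two sides; only the kind of energy changes; level and medium stay B3LYP-D3(BJ)/def2-SVP and the gas phase; reaction energies are ranked with their signs, the more negative being the lower, and not ranked at 1.0 kcal/mol or less apart; the conditions behind a free energy are an ideal gas at 1 atm for each molecule, and 298.15 K; both reactions join two molecules into one; the entropy lost with the free motion of two molecules enters only the free energy, with a plus sign.

In electronic energy the reaction energy of the ethyl member is -42.1 kcal/mol and that of the cyano member -42.9 kcal/mol, 0.8 kcal/mol from each other: no lower member is named.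

The ethyl member has a reaction energy of -24.9 kcal/mol in free energy, the cyano member one of -26.8 kcal/mol; the difference comes to 1.9 kcal/mol, and the lower value belongs to the cyano member.

Run the cyano member's reaction forwards and the ethyl member's backwards, on paper: the energy of that exchange is the cyano member's reaction energy less the ethyl member's.

The step from electronic energy to free energy changes the reaction energy of the ethyl member by +17.2 kcal/mol and that of the cyano member by +16.1 kcal/mol; with its sign, the difference is -0.8 kcal/mol before and -1.9 kcal/mol after the change, 1.1 kcal/mol apart.

From 961 reactions of this class 865 pairs were formed and counted: a reaction energy shifts by 17.2 kcal/mol in the median, a difference by 0.5 kcal/mol (sizes only); eight in ten differences change by 1.0 kcal/mol at most; of 624 pairs with a lower member in electronic energy, that member is still the lower in free energy in 553, the other one in none, and the call is too close in 71; this pair is one of the pairs counted for the class.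

For one more pair from the class, estimate the difference in free energy by the one in electronic energy; eight times out of ten the two lie within 1.0 kcal/mol; the lower member stays the lower in 553 of 624 pairs that can be ranked; for a single reaction energy the median shift is 17.2 kcal/mol: at least twice a difference's 0.5 kcal/mol; agreement between the two settings is counted; the accuracy of the harmonic treatment is a separate matter.

The rule, applied to this pair, misses by 1.1 kcal/mol, outside the 1.0 kcal/mol allowed; no ranking can be given in electronic energy; in free energy the cyano member is the lower.

How often such an estimate holds was counted on some computed cases of the class; for further cases it may hold less often.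

With the geometries unchanged, a better level, ωB97M-V/def2-TZVP, gives electronic reaction energies of -47.4 kcal/mol for the ethyl member and -52.1 kcal/mol for the cyano member. By those values the cyano member has the lower reaction energy.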